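What can be read off the drawing before any energy is known? The reactant `C/[CH:9]=[CH:8]/[CH2:7][O:2]/[CH:3]=[CH:4]/CC#N` is a chain in which O2 links the methylene C7 to the vinyl carbon C3. C9 carries a methyl group, and C4 carries a methylene that bears a cyano group. In the product `C[C@@H:9]([CH:8]=[CH2:7])[C@@H:4](CC#N)[CH:3]=[O:2]` C3 is an aldehyde carbon and C7 is a terminal alkene carbon. C4-C9 forms and O2-C7 breaks. C3-O2 rises to a double bond, as does C7-C8, while C4-C3 drops to a single bond, and C8-C9 does likewise. At the saddle point the reacting atoms form a ring of six atoms, in a chair shape.

How high should the climb be? The forecaster reasoned that the substituents are mild. It thought the methyl group on C9 would stabilise developing character at the allyl end, and it reasoned that the cyano group would count for little through its methylene. A barrier close to that of the unsubstituted case, perhaps somewhat below it, was expected.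

What of the energy released? The forecaster argued that the carbonyl double bond gained should outweigh the alkene double bond given up. It expected the new bond between two tertiary carbons to be weaker, and it judged that the terminal alkene would be worth less than the internal one, so that the release should be trimmed.

A number means nothing until its convention is fixed: the level is ωB97M-V/def2-TZVP//B3LYP-D3(BJ)/def2-SVP in the gas phase and the energies are given in electronic energy, unless something else is named; a barrier is counted from the reactant at its lowest located minimum. The saddle point then stands as a 32.0 kcal/mol barrier in electronic energy above the reactant at its lowest located minimum at ωB97M-V/def2-TZVP//B3LYP-D3(BJ)/def2-SVP in the gas phase. On the height of the climb, the blind forecast of 27.0 kcal/mol for the barrier in electronic energy above the reactant at its lowest located minimum at ωB97M-V/def2-TZVP//B3LYP-D3(BJ)/def2-SVP in the gas phase was 5.0 kcal/mol too low. For the two sides the result is a reaction energy in electronic energy between the separate, relaxed molecules of the two sides at ωB97M-V/def2-TZVP//B3LYP-D3(BJ)/def2-SVP in the gas phase that comes to -16.6 kcal/mol. The blind forecast of -18.0 kcal/mol for the reaction energy in electronic energy between the separate, relaxed molecules of the two sides at ωB97M-V/def2-TZVP//B3LYP-D3(BJ)/def2-SVP in the gas phase was 1.4 kcal/mol too low, which counts as a hit.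

Which other numbers does this same saddle point carry? With the geometries fixed, keeping the structures of the saddle point and of the minima on both sides as B3LYP-D3(BJ)/def2-SVP gave them, the barrier in electronic energy above the reactant at its lowest located minimum in the gas phase is 26.6 kcal/mol at B3LYP-D3(BJ)/def2-SVP, 30.3 kcal/mol at B3LYP/6-31G(d), 33.0 kcal/mol at M06-2X/6-31G(d), 33.3 kcal/mol at M06-2X/def2-TZVP and 32.0 kcal/mol at ωB97M-V/def2-TZVP. Against the geometry's own level, going from B3LYP-D3(BJ)/def2-SVP to B3LYP/6-31G(d)//B3LYP-D3(BJ)/def2-SVP, in electronic energy in the gas phase, raises the barrier, counted from the reactant at its lowest located minimum, by 3.7 kcal/mol. Next, going from B3LYP-D3(BJ)/def2-SVP to M06-2X/6-31G(d)//B3LYP-D3(BJ)/def2-SVP, in electronic energy in the gas phase, raises the barrier, counted from the reactant at its lowest located minimum, by 6.4 kcal/mol. Finally, going from B3LYP-D3(BJ)/def2-SVP to M06-2X/def2-TZVP//B3LYP-D3(BJ)/def2-SVP, in electronic energy in the gas phase, raises the barrier, counted from the reactant at its lowest located minimum, by 6.7 kcal/mol.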